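`C[C:2]#[N+:5][CH-:9][C:7]1=[C:4]([CH3:1])CCCC1`

If I change one group on C2 and leave the rest of the molecule alone, what else changes along with the barrier of this hydrogen shift?

Take the methyl member, drawn with its reacting atoms labelled: `C[C:2]#[N+:5][CH-:9][C:7]1=[C:4]([CH3:1])CCCC1>>C/[CH:2]=[N:5]/[CH:9]=[C:7]1/CCCC[C:4]1=[CH2:1]`. The starting material carries a positive charge on N5 and a negative charge on C9. The ring of six carbons stays whole from start to finish. The chain that matters runs from C1, the methyl carbon on C4, through C7, C9 and N5 to C2, the carbon triple-bonded to N5. One hydrogen, H1, travels from one end of that chain to the other. H1-C2 forms and H1-C1 breaks. Along the chain, C1-C4 rises to a double bond, C4-C7 drops to a single bond, C7-C9 rises to a double bond and C2-N5 drops from a triple to a double bond. The product, `C=C1CCCC/C1=C/N=C/C`, has a methylene end on the ring and no formal charges. All eight members make these same drawn changes.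

What differs is the group on C2, the very atom that takes up the hydrogen. Beside the methyl member the set holds the trifluoromethyl member `[CH3:1][C:4]1=[C:7]([CH-:9][N+:5]#[C:2]C(F)(F)F)CCCC1`, the methoxymethyl member `COC[C:2]#[N+:5][CH-:9][C:7]1=[C:4]([CH3:1])CCCC1`, the ethyl member `CC[C:2]#[N+:5][CH-:9][C:7]1=[C:4]([CH3:1])CCCC1`, the cyclopropyl member `[CH3:1][C:4]1=[C:7]([CH-:9][N+:5]#[C:2]C2CC2)CCCC1`, the cyano member `[CH3:1][C:4]1=[C:7]([CH-:9][N+:5]#[C:2]C#N)CCCC1`, the cyanomethyl member `[CH3:1][C:4]1=[C:7]([CH-:9][N+:5]#[C:2]CC#N)CCCC1` and the 2-furyl member `[CH3:1][C:4]1=[C:7]([CH-:9][N+:5]#[C:2]c2ccco2)CCCC1`. As a chemist drawing them, I sort them into four groups. Methyl and ethyl are open chains of carbon and hydrogen. Trifluoromethyl, methoxymethyl and cyanomethyl also join C2 through a saturated carbon, but that carbon carries fluorine, oxygen or a cyano group. Cyclopropyl joins C2 through a carbon of a small ring. Cyano and 2-furyl join C2 through a carbon with a multiple bond of its own, and in the 2-furyl group the ring oxygen stands right next to that carbon. Do members of one group stay side by side once the barriers are sorted?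

To put numbers on this, energies are given in electronic energy at ωB97M-V/def2-TZVP//B3LYP-D3(BJ)/def2-SVP in the gas phase and a barrier is counted from the reactant at its lowest located minimum, unless something else is named. How high is the climb with each group on C2? In rising order of the barrier in electronic energy above the reactant at its lowest located minimum at ωB97M-V/def2-TZVP//B3LYP-D3(BJ)/def2-SVP in the gas phase: the cyclopropyl member, 16.0 kcal/mol, and the 2-furyl member, 16.5 kcal/mol, and the ethyl member, 16.6 kcal/mol, and the methoxymethyl member, 16.9 kcal/mol, and the methyl member, 16.9 kcal/mol, about the same; the cyano member, 18.4 kcal/mol, and the trifluoromethyl member, 19.1 kcal/mol, and the cyanomethyl member, 19.4 kcal/mol, about the same. Across the eight, the calculation leaves a range of 3.4 kcal/mol between the lowest and the highest value of the barrier in electronic energy above the reactant at its lowest located minimum at ωB97M-V/def2-TZVP//B3LYP-D3(BJ)/def2-SVP in the gas phase in the series.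

Next comes the moving hydrogen itself. Bond orders are Wiberg bond orders in the IAO basis, at B3LYP-D3(BJ)/def2-SVP. Where on its way over does H1 stand at the saddle point? The transition state is central in all eight members. How evenly do its two bonds change? At the transition state of the methyl member, H1-C1 and H1-C2 are about equally far along, with a synchronicity of 0.99 at the transition state of the methyl member. Turning to the group with fluorine, at the transition state of the trifluoromethyl member, H1-C1 and H1-C2 are about equally far along, and the two forming and breaking bonds have made 44% of their change in bond order on average at the transition state of the trifluoromethyl member. With oxygen in the group, H1-C2 has made 46% of its change in bond order at the transition state of the methoxymethyl member, and H1-C1 has made 47% of its change in bond order. For the group with the triple bond right on C2, the two forming and breaking bonds have made 46% of their change in bond order on average at the transition state of the cyano member.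

Now the other end of the path, the finished product. Start with the open chains: the methyl group brings a reaction energy of -24.8 kcal/mol in electronic energy between the reactant and the product, each at its lowest located minimum at ωB97M-V/def2-TZVP//B3LYP-D3(BJ)/def2-SVP in the gas phase for the methyl member. The ethyl group comes with a reaction energy of -25.3 kcal/mol in electronic energy between the reactant and the product, each at its lowest located minimum at ωB97M-V/def2-TZVP//B3LYP-D3(BJ)/def2-SVP in the gas phase for the ethyl member. With fluorine on the attached carbon, the calculation arrives at a reaction energy of -23.0 kcal/mol in electronic energy between the reactant and the product, each at its lowest located minimum at ωB97M-V/def2-TZVP//B3LYP-D3(BJ)/def2-SVP in the gas phase for the trifluoromethyl member. The group with oxygen goes with a reaction energy of -22.5 kcal/mol in electronic energy between the reactant and the product, each at its lowest located minimum at ωB97M-V/def2-TZVP//B3LYP-D3(BJ)/def2-SVP in the gas phase for the methoxymethyl member. The cyanomethyl group carries a reaction energy of -22.5 kcal/mol in electronic energy between the reactant and the product, each at its lowest located minimum at ωB97M-V/def2-TZVP//B3LYP-D3(BJ)/def2-SVP in the gas phase for the cyanomethyl member. The small ring stands at a reaction energy of -23.8 kcal/mol in electronic energy between the reactant and the product, each at its lowest located minimum at ωB97M-V/def2-TZVP//B3LYP-D3(BJ)/def2-SVP in the gas phase for the cyclopropyl member. The group with the ring oxygen has a reaction energy of -24.0 kcal/mol in electronic energy between the reactant and the product, each at its lowest located minimum at ωB97M-V/def2-TZVP//B3LYP-D3(BJ)/def2-SVP in the gas phase for the 2-furyl member. The cyano group directly on C2 ends with a reaction energy of -21.9 kcal/mol in electronic energy between the reactant and the product, each at its lowest located minimum at ωB97M-V/def2-TZVP//B3LYP-D3(BJ)/def2-SVP in the gas phase for the cyano member.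

Does the reaction energy go along with the barrier here?

Among the eight members, in every pair that differs in both, the lower barrier in electronic energy above the reactant at its lowest located minimum at ωB97M-V/def2-TZVP//B3LYP-D3(BJ)/def2-SVP in the gas phase goes with the lower reaction energy between the reactant and the product, each at its lowest located minimum; in five further pairs the barrier differs though the reaction energy does not.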